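A forecaster working blind could see the structures of this step and the bonds that change in it; it could see no number from the calculation, neither an energy nor a distance. The step as drawn is `c1c([C:5](/[CH:2]=[CH:8]/C=C/C(O)=O)=[CH2:9])c2c(C(CC2)(C)C)cc1C(C)(C)C.[C:4](F)(F)F>>C1(C)(C)c2c(CC1)c([C:5](/[CH:2]=[CH:8]/C=C/C(O)=O)[CH2:9][C:4](F)(F)F)cc(C(C)(C)C)c2`. The drawing shows an attack of a carbon radical at the methylene carbon of a vinyl arene. The substrate carries an aryl ring with a tert-butyl group, and that ring shares an edge with a five-membered carbocycle, one carbon of which bears two methyl groups. On the aryl ring sits C5, which is double-bonded to the methylene carbon C9 and single-bonded to C2. From C2 a chain runs through two carbon-carbon double bonds to a carboxylic acid, and C2-C8 is one of those double bonds. The radical partner is a single carbon, C4, with three fluorines. As drawn, C9-C4 forms, C9-C5 turns into a single bond, and the product carries its radical centre at C5.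

The forecaster judged the trifluoromethyl radical to be highly reactive, with a low-lying singly occupied orbital. The forecaster expected that radical to interact well with the extended pi system of the substrate. The forecaster thought the carboxylic acid too distant from C9 to spoil the alkene as a partner. The forecaster expected a strongly exothermic step, since a new carbon-carbon single bond would replace a pi bond and a stabilized radical would form. The unpaired electron should spread from C5 along the chain and, to a lesser degree, into the aryl ring. The forecaster concluded that the transition state should be early, with C9-C4 still long. The forecaster argued that weak contacts between the two partners would add to the barrier. The forecaster inferred one value for the barrier and one for C9-C4 at the transition state.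

In what comes next, counting starts at the two partners' complex, with gas-phase electronic energy. The geometries and energies rest on OrbMol v2, a neural network potential. This addition has a barrier that comes to 3.4 kcal/mol. The blind forecast of 3.0 kcal/mol for the barrier lies 0.4 kcal/mol under the calculated value. For the step as a whole, the computation yields a reaction energy that comes to -52.8 kcal/mol from one end of the path to the other. The barrier counts from a single arrangement and conformer of the partners, and a lower one is not ruled out.

The geometry comes next. Around C5 and along the chain, the calculation shows C9-C5 measuring 1.33 Å at the reactant end, a C5-C2 distance of 1.47 Å in the path's first minimum and a C2-C8 distance of 1.34 Å at the path's start. The same bonds then appear as a C9-C5 distance of 1.34 Å at the saddle point, a C5-C2 distance of 1.46 Å in the transition structure and a C2-C8 distance of 1.34 Å at the saddle point. Set beside these are a C9-C5 distance of 1.50 Å at the path's end, a C5-C2 distance of 1.36 Å at the path's end and a C2-C8 distance of 1.41 Å in the path's last minimum. The new bond appears as a C9-C4 distance of 1.51 Å at the path's end. The optimised saddle structure has C9-C4 measuring 2.64 Å at the saddle. The forecast of 2.40 Å for C9-C4 is 0.24 Å shorter than the calculated value. The potential approximates ωB97M-V in def2-TZVPD.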